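At the reactant end of the path stand a diazo compound and an imine, drawn here with the labels used throughout: `COC(=O)[C:7](C)=[N+:8]=[N-:1].C/[N:2]=[CH:5]/CC(F)(F)F>>COC(=O)[C@:7]1(C)[N:8]=[N:1][N:2](C)[C@H:5]1CC(F)(F)F`. As drawn, from left to right, this step is a 1,3-dipolar cycloaddition of a diazo compound to an imine.

In the diazo compound, C7 carries a methyl group and an ester group and is joined by a double bond to N8, and N8 is joined by a double bond to the terminal N1. N8 bears the formal positive charge and N1 the formal negative one. In the imine, C5 is joined by a double bond to N2, N2 carries a methyl group, and C5 carries a hydrogen and a methylene group that ends in a trifluoromethyl group.

The drawing asks for two new bonds: C7-C5 forms and N1-N2 forms. C7-N8 drops to a single bond, and C5-N2 drops to a single bond. In the drawn product, C7, N8, N1, N2 and C5 make up a ring of five atoms, with N8 and N1 joined by a double bond. C7 keeps its methyl and ester groups, N2 keeps its methyl group, and C5 keeps its hydrogen and its side chain. C7 and C5 are stereocentres in the drawn product.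

Unless something else is named, an energy here is an electronic energy at B3LYP-D3(BJ)/def2-SVP in the gas phase and a barrier is counted from the complex of the two partners, and bond orders are Wiberg bond orders in the IAO basis. How far apart do C7 and C5 stand, and N1 and N2, where the stretch of the path with the changing bonds opens? The point at 1% of the stretch of the path in which the bonds change has an electronic energy at B3LYP-D3(BJ)/def2-SVP in the gas phase of 15.2 kcal/mol above the complex of the two partners, with 2.60 Å for C7-C5 (bond order 0.06), 2.51 Å for N1-N2 (0.05).

Where on that stretch does the transition state lie? The transition state lies at 45% of the stretch of the path in which the bonds change.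

How high does it stand? In the calculation the climb comes out as a 29.0 kcal/mol barrier in electronic energy above the complex of the two partners at B3LYP-D3(BJ)/def2-SVP in the gas phase, beside a 29.4 kcal/mol barrier in electronic energy above the complex of the two partners at ωB97M-V/def2-TZVP//B3LYP-D3(BJ)/def2-SVP in the gas phase.

How long are C7-C5 and N1-N2 at the transition state? The point at 45% of the stretch of the path in which the bonds change has an electronic energy at B3LYP-D3(BJ)/def2-SVP in the gas phase of 29.0 kcal/mol above the complex of the two partners, with 2.11 Å for C7-C5 (bond order 0.45), 2.04 Å for N1-N2 (0.40). The reacting atoms there form a ring of five atoms, and the ester group is s-trans: its carbonyl oxygen is on the side of its bond to C7 away from the double bond C7-N8.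

How far have the two forming bonds come on average at the transition state? Early or late is judged here by the bond orders: on average the two forming bonds have come 40% of their way at the transition state (early under 40%, late over 60%), which makes it central; the place on the way, in per cent of the stretch, is a second measure. The path runs in one stage.

How long are C7-C5 and N1-N2 on the product side of the transition state? The point at 75% of the stretch of the path in which the bonds change has an electronic energy at B3LYP-D3(BJ)/def2-SVP in the gas phase of 14.1 kcal/mol above the complex of the two partners, with 1.73 Å for C7-C5 (bond order 0.85), 1.73 Å for N1-N2 (0.79). At 75% of that stretch the path is not yet at its end: the energy there lies 23.0 kcal/mol above the minimum at the product end of the path. The calculation gives a -8.9 kcal/mol reaction energy in electronic energy between the minima at the two ends of the path at B3LYP-D3(BJ)/def2-SVP in the gas phase.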